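Bonds to make and break in `C[CH2:9][O:4][CH2:8][N:7]=O>>[O:4]=[CH2:8].C[CH2:9][N:7]=O`: C9-N7 has to form, while C9-O4 and C8-N7 have to break. The class of this step gathers steps that start from one molecule, drawn from two public data sets and recomputed alike, in each of which, as here, a carbon-nitrogen bond forms, a carbon-nitrogen bond breaks, a carbon-oxygen bond breaks and a carbon-oxygen single bond becomes a double bond. For the class it counts which bonds change and which of them share an atom, nothing else in the molecule; no member has more than 10 non-hydrogen atoms.

The one starting molecule is an open-chain ether with a nitroso group on one of its two ether carbons. O4 is the ether oxygen, with single bonds to C9 and C8 and no other substituent. C9 is the methylene carbon of an ethyl group: it bears two hydrogens and the methyl group, and O4 is its fourth neighbour. C8 is a second methylene carbon, bonded to two hydrogens, to O4 and to N7. N7 is the nitroso nitrogen, with a single bond to C8 and a double bond to an unlabelled terminal oxygen. No atom in the drawing carries a formal charge. At the saddle point C9, O4, C8 and N7 form a ring of four atoms. Two molecules come out: formaldehyde `[CH2:8]=[O:4]`, in which O4 now stands doubly bonded to C8, and nitrosoethane `C[CH2:9][N:7]=O`, in which N7 bears the ethyl group through C9.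

Both barriers are electronic energies in the gas phase, counted from the minimum at the reactant end of the path, on geometries from B3LYP-D3(BJ)/def2-SVP. This step's barrier reads 64.3 kcal/mol at M06-2X/def2-TZVP and 61.2 kcal/mol at ωB97M-V/def2-TZVP, a move by -3.1 kcal/mol. The 128 steps of its class computed alike show -2.5 kcal/mol in the median for that change, eight of ten between -3.8 kcal/mol and -1.5 kcal/mol: this step lies inside that span. For a next step of this class computed alike, add the class's median to its barrier at M06-2X/def2-TZVP and allow 1.3 kcal/mol either way for the barrier at ωB97M-V/def2-TZVP: the sum lay that near in eight of ten or more of the steps counted. This step's own barriers, 64.3 kcal/mol at M06-2X/def2-TZVP and 61.2 kcal/mol at ωB97M-V/def2-TZVP, differ by 3.1 kcal/mol; with the median added the sum reads 61.8 kcal/mol and misses by 0.6 kcal/mol: within the allowance. This step belongs to the 128 steps counted.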